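In the step `C=C[N:3]([CH3:2])[CH2:7][O:1]C>>C=C[N:3]=[CH2:7].C[O:1][CH3:2]`, which bonds change between which atoms, and what correction and what margin belong to its barrier? On the nitrogen N3 of `C=C[N:3]([CH3:2])[CH2:7][O:1]C` sit a vinyl group, the methyl carbon C2 and the methylene carbon C7; C7 carries two hydrogens and the oxygen O1, and O1 carries a second methyl group. The class of this step gathers steps that start from one molecule, drawn from two public data sets and recomputed at one level, in each of which, as here, a carbon-oxygen bond forms, a carbon-nitrogen bond breaks, a carbon-oxygen bond breaks and a carbon-nitrogen single bond becomes a double bond. Of a structure only the changing bonds, and which of them have an atom in common, decide on membership; 10 non-hydrogen atoms is the largest member's size.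

The reactant is a tertiary amine and an enamine: N3 bears no hydrogen and is bonded directly to a carbon of the carbon-carbon double bond. C7 stands between two heteroatoms, with N3 on one side and O1 on the other. Comparing the two sides of the arrow, the methyl carbon C2 changes partner from nitrogen to oxygen. C2-N3 breaks. C2-O1 forms. O1 parts from the methylene carbon as well: O1-C7 breaks. C7-N3 rises to a double bond. At the saddle point, C2, O1, C7 and N3 form a ring of four atoms. One molecule gives two. In `C=C[N:3]=[CH2:7]` the new feature is the carbon-nitrogen double bond: N3 now bears the vinyl group and the double bond to C7, and C7 is a terminal methylene carbon. In `C[O:1][CH3:2]`, dimethyl ether, O1 now bears two methyl groups.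

In this class one molecule passes through the saddle point; its barriers here are measured from the minimum at the reactant end of the path, at B3LYP-D3(BJ)/def2-SVP, on that level's own geometries and harmonic frequencies, the gas ideal at 1 atm, 298.15 K. The Gibbs free energy of activation is the electronic barrier plus the changes in zero-point energy and thermal enthalpy, plus the entropy term, which is minus the temperature times the change in entropy. This step's barrier goes from 88.8 kcal/mol in electronic energy to 85.2 kcal/mol in free energy: by -3.6 kcal/mol. One molecule keeps its translation and nearly all its rotation: the entropy term alone comes to -0.4 kcal/mol. 134 steps counted for the class: a median correction of -2.9 kcal/mol, four in five between -4.4 kcal/mol and -1.5 kcal/mol; this step's correction lies inside that range. On a further step of the class take 2.9 kcal/mol off the electronic barrier and keep a margin of 1.5 kcal/mol: that held in at least four of five counted steps. What the median correction gives here, 85.9 kcal/mol, misses the computed 85.2 kcal/mol by 0.7 kcal/mol: inside the margin.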